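I start at the reactant end, with every bond still as drawn. The molecule is `[H]/N=[C:6](\[N:3]=[C:4](C)C)[NH:7]C`. I read it atom by atom. C6 is the middle carbon. It carries an imine nitrogen with one hydrogen, it carries N3, and it carries N7. N3 is doubly bonded to C4, and C4 holds two methyl groups. N7 holds one hydrogen and one methyl group.

Now the product, `[H]/N=[C:6]1\[N-:3][C:4](C)(C)[N@@H+:7]1C`. N7 is joined to C4 there. I count the ring: C6, N3, C4, N7. Four atoms. N7 now carries a formal positive charge. N3 carries a formal negative charge. So the drawn changes are these. N7-C4 forms. C4-N3 drops to a single bond. The methyl groups stay where they are, and so does the imine nitrogen outside the ring.

I set my questions. How long is N7-C4 as the ring closes? How high does the energy stand on the way? Where on the path does the transition state lie? Do the bonds change in one go or in turns?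

I need conventions. On the bonds, the bond orders are of Wiberg's kind, in the IAO basis. On the energies, the level is B3LYP-D3(BJ)/def2-SVP in the gas phase and the energies are given in electronic energy, unless something else is named; a barrier is counted from the minimum at the reactant end of the path.

I walk the path now, and I watch the gap between N7 and C4. The calculation gives one point on the way up: 26% into the stretch of the path in which the bonds change, the electronic energy at B3LYP-D3(BJ)/def2-SVP in the gas phase stands at 37.9 kcal/mol above the minimum at the reactant end of the path; N7-C4 is 2.29 Å long (bond order 0.13).

I note that and move on. My next question is where the new bond passes the middle of its change. By the calculation, N7-C4 reaches half of its change at 61% of the stretch of the path in which the bonds change.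

Where is the top? In the calculation, the transition state lies at 65% of that stretch. As for its character, judged by how far the bond changes have come, the transition state is central.

Now the question of sequence. The changes run around the ring. The calculation finds that along the path the bonds change in one stage.

How high is the top itself? The calculation gives a 45.4 kcal/mol barrier in electronic energy above the minimum at the reactant end of the path at B3LYP-D3(BJ)/def2-SVP in the gas phase. On the same geometries it also gives a 45.6 kcal/mol barrier in electronic energy above the minimum at the reactant end of the path at ωB97M-V/def2-TZVP//B3LYP-D3(BJ)/def2-SVP in the gas phase.

One thing is left. I want to see the ring close to the product end of the path. I look again at the same gap and at the energy there. The calculation gives this last point: 95% into the stretch of the path in which the bonds change, the electronic energy at B3LYP-D3(BJ)/def2-SVP in the gas phase stands at 41.2 kcal/mol above the minimum at the reactant end of the path; N7-C4 is 1.66 Å long (bond order 0.78).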